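In `C[N-:9][N+:8]#[C:1]C(F)(F)F.CC(=O)N[CH:2]=[CH2:4]>>CC(=O)N[C@@H:2]1[C:1](C(F)(F)F)=[N:8][N:9](C)[CH2:4]1` the bonds to make are C1-C2 and N9-C4, and the multiple bonds that pay for them are C1-N8 and C2-C4. As drawn, from left to right, this step is a 1,3-dipolar cycloaddition of a nitrile imine to an alkene.

The nitrile imine `C[N-:9][N+:8]#[C:1]C(F)(F)F` offers a chain of three reacting atoms: C1, N8 and N9. C1 carries a trifluoromethyl group and is triple-bonded to N8, which bears the formal positive charge. N9, at the other end of the chain, bears the formal negative charge and a methyl group. The alkene `CC(=O)N[CH:2]=[CH2:4]` offers two reacting atoms. C2 carries one hydrogen and the nitrogen of an acetamide group, and that nitrogen keeps its own hydrogen throughout. C4 is the methylene end, with two hydrogens.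

The two ends of the chain each pick up one alkene carbon. C1 bonds to C2, the carbon with the acetamide group, and N9 bonds to C4, the methylene end. Two new bonds form in this way, one carbon-carbon and one nitrogen-carbon. C1-N8 drops to a double bond and C2-C4 drops to a single bond. The formal charges on N8 and N9 are gone from the drawing.

The product `CC(=O)N[C@H:2]1[CH2:4][N:9](C)[N:8]=[C:1]1C(F)(F)F` is a five-membered ring of C1, N8, N9, C4 and C2. In it C1 holds the trifluoromethyl group beside its double bond to N8, N9 holds the methyl group and the new link to C4, and C2 is a new stereocentre, drawn as one hand, holding the acetamide group.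

Barriers from the separated molecules, in electronic energy, in the gas phase, on geometries optimised at B3LYP-D3(BJ)/def2-SVP. From M06-2X/def2-TZVP to ωB97M-V/def2-TZVP this step's barrier goes from 10.3 kcal/mol to 8.4 kcal/mol: by -1.9 kcal/mol. For that change the class's median is -1.2 kcal/mol over 173 steps computed alike; eight of ten lie between -1.7 kcal/mol and -0.7 kcal/mol; this step lies under the lower end of that span. For a next step of this class computed alike: add the class's median to the barrier at M06-2X/def2-TZVP and allow for 0.5 kcal/mol: in eight of ten or more of these steps the sum lay that near the barrier at ωB97M-V/def2-TZVP. This step's own sum, 9.1 kcal/mol, misses its barrier at ωB97M-V/def2-TZVP by 0.7 kcal/mol: more than the allowance; without the median added the miss is 1.9 kcal/mol; this step is itself among the 173 steps counted.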